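Let us begin with what the forecaster could see: two structures, the list of bonds that change, the level, the medium and the question put. What it could not see was any number from the calculation. You stand where it stood, so look at the drawings.

Partner A is `C[CH2:2]C`, which bears C2 and H2, and partner B is `N[C:9](=[C:3]=[O:10])[CH:8]=[O:4]`, which bears C3, O4, C8, C9 and O10. In partner A, C2 is the middle carbon, and it bears two methyl groups and H2. In partner B, C3 carries a double bond to O10 and a double bond to C9. C9 bears the amino group and C8, and C8 carries a double bond to O4.

What has to happen? C2-C3 forms, O4-H2 forms and C2-H2 breaks. C8-O4 drops to a single bond, C9-C8 rises to a double bond and C3-C9 drops to a single bond. The atoms C2, H2, O4, C8, C9 and C3 form a ring of six at the transition state, and C3-O10 lies outside it.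

How high should the climb be? The forecaster reasoned that partner A had neither a pi system nor a heteroatom to weaken C2-H2. The forecaster thought that C3 should be open to attack and that O4 should take up the hydrogen, but that the amino group on C9 would temper the pull of C3. The forecaster concluded that the six-centred transfer from such a carbon should be hard, and it guessed a figure for the barrier from that.

And what should the saddle point look like? The forecaster reasoned that C2-H2 should be the hardest bond to break, so that it should stand stretched while O4-H2 was still forming. C2-C3 should be partly made at that point. H2 should sit roughly midway between C2 and O4, and the forecaster guessed a length for each of its two bonds. The forecaster expected a central transition state.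

Now open the calculation. The level is B3LYP-D3(BJ)/def2-SVP in the gas phase and the energies are given in electronic energy, unless something else is named; a barrier is counted from the complex of the two partners. How high is the climb? The calculation gives a 36.8 kcal/mol barrier in electronic energy above the complex of the two partners at B3LYP-D3(BJ)/def2-SVP in the gas phase. The blind forecast of 40.0 kcal/mol for the barrier in electronic energy above the complex of the two partners at B3LYP-D3(BJ)/def2-SVP in the gas phase was 3.2 kcal/mol too high. The path has a single stage. Across the step you get a -12.4 kcal/mol reaction energy in electronic energy between the minima at the two ends of the path at B3LYP-D3(BJ)/def2-SVP in the gas phase.

Take the bond that breaks. The optimised structures have C2-H2 measuring 1.11 Å at the reactant end of the path and C2-H2 measuring 1.37 Å at the transition state. The forecast of 1.35 Å for C2-H2 was 0.02 Å too short, which counts as a hit.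

Where does H2 land? On the oxygen you meet O4-H2 measuring 0.97 Å at the product end of the path and O4-H2 measuring 1.28 Å at the transition state. The forecast of 1.25 Å for O4-H2 was 0.03 Å too short, which counts as a hit.

What of the link between the two partners? There you find C2-C3 measuring 1.54 Å at the product end of the path and C2-C3 measuring 2.14 Å at the transition state.

Now we need a convention: the charges are IAO charges and the bond orders are of Wiberg's kind, in the IAO basis. Which way does charge run between the partners? Partner A has given up 0.18 e of charge at the transition state, and partner B has taken up 0.18 e of charge at the transition state. On the frontier orbitals, the gap from the HOMO of partner A to the LUMO of partner B, 7.0 eV, is smaller than the gap from the HOMO of partner B to the LUMO of partner A, 8.5 eV. At the migrating hydrogen you see H2 with a charge of 0.10 e at the reactant end of the path and H2 with a charge of 0.26 e at the transition state. At the carbon it leaves you see C2 with a charge of -0.21 e at the reactant end of the path and C2 with a charge of -0.26 e at the transition state.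

Now the bonds themselves. For the three that form or break you read a bond order of 0.38 for C2-C3, a bond order of 0.38 for O4-H2 and a bond order of 0.42 for C2-H2. Along the chain of partner B the calculation has a bond order of 1.46 for C8-O4, a bond order of 1.35 for C9-C8 and a bond order of 1.28 for C3-C9. Outside the ring stands C3-O10, with a bond order of 1.92 for C3-O10.

How far has each bond come? C2-C3 has covered 39% of the way to its product bond order, O4-H2 has covered 46% of the way to its product bond order, and C2-H2 has covered 56% of the way to its product bond order. On average the three forming and breaking bonds stand at 47% of their change in bond order, with a synchronicity of 0.90 at the transition state. The blind forecast that the transition state would be central holds: the transition state is central.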